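Two bonds have to be made in `CC[N:4]=[N+:5]=[N-:2].CC(C)[C:7]#[C:3]C>>CC[n:4]1[n:5][n:2][c:7](C(C)C)[c:3]1C`: N4-C3 and N2-C7. Nothing drawn breaks outright. N4, N5 and N2 are the three nitrogens of the azide chain, with the ethyl group on N4 and N2 at the open end. C3 and C7 are the alkyne carbons; C3 carries the methyl group and C7 the isopropyl group. The bonds N4-N5, N5-N2 and C3-C7 stay in place as ring bonds. The new bonds join N4, N5, N2, C7 and C3 into a ring of five atoms. That ring is the product `CC[n:4]1[n:5][n:2][c:7](C(C)C)[c:3]1C`, with the ethyl group on N4, the isopropyl group on C7 and the methyl group on C3.

As drawn, from left to right, this step is a 1,3-dipolar cycloaddition of an azide to an alkyne.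

Open questions for these notes. How high is the saddle point above the two separated molecules? How far does the quoted number move with the kind of energy? And how far does it move with the level of theory on the same geometries?

For the energies, here the level is ωB97M-V/def2-TZVP//B3LYP-D3(BJ)/def2-SVP in the gas phase, energies are told in electronic energy and a barrier is measured from the separated molecules, save where something else is named. The calculation starts me off with a barrier of 20.7 kcal/mol in electronic energy above the separated molecules at ωB97M-V/def2-TZVP//B3LYP-D3(BJ)/def2-SVP in the gas phase.

Same saddle point, new kind of energy. With the vibrational zero point in, I note a barrier of 21.5 kcal/mol in electronic energy with zero-point energy above the separated molecules at ωB97M-V/def2-TZVP//B3LYP-D3(BJ)/def2-SVP in the gas phase. Enthalpy is next, with a barrier of 21.0 kcal/mol in enthalpy above the separated molecules at ωB97M-V/def2-TZVP//B3LYP-D3(BJ)/def2-SVP in the gas phase. Free energy brings a barrier of 34.4 kcal/mol in free energy (harmonic, 1 atm) above the separated molecules at ωB97M-V/def2-TZVP//B3LYP-D3(BJ)/def2-SVP in the gas phase. A different treatment of the low modes brings a barrier of 34.9 kcal/mol in free energy (low modes after Grimme, 1 atm) above the separated molecules at ωB97M-V/def2-TZVP//B3LYP-D3(BJ)/def2-SVP in the gas phase.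

The standard state of a free energy for dissolved species is the reference concentration at which every species is taken to sit, and the free energy is quoted for that concentration. On that footing the calculation has a barrier of 32.5 kcal/mol in free energy (harmonic, 1 M) above the separated molecules at ωB97M-V/def2-TZVP//B3LYP-D3(BJ)/def2-SVP in the gas phase. The low-mode variant becomes a barrier of 33.0 kcal/mol in free energy (low modes after Grimme, 1 M) above the separated molecules at ωB97M-V/def2-TZVP//B3LYP-D3(BJ)/def2-SVP in the gas phase.

Now the level of theory, geometries untouched. With the saddle point and the minima on both sides kept as optimised at B3LYP-D3(BJ)/def2-SVP, the barrier in electronic energy above the separated molecules in the gas phase comes to 14.9 kcal/mol at B3LYP-D3(BJ)/def2-SVP, 20.7 kcal/mol at ωB97X-D/6-311+G(d,p), 19.0 kcal/mol at ωB97X-D/def2-SVP, 23.1 kcal/mol at ωB97X-D/def2-TZVP and 20.7 kcal/mol at ωB97M-V/def2-TZVP.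

The shifts are worth writing down one by one. To begin, going from B3LYP-D3(BJ)/def2-SVP to ωB97X-D/def2-SVP//B3LYP-D3(BJ)/def2-SVP, in electronic energy in the gas phase, raises the barrier, counted from the separated molecules, by 4.1 kcal/mol. Next, going from B3LYP-D3(BJ)/def2-SVP to ωB97X-D/6-311+G(d,p)//B3LYP-D3(BJ)/def2-SVP, in electronic energy in the gas phase, raises the barrier, counted from the separated molecules, by 5.8 kcal/mol. Then, going from B3LYP-D3(BJ)/def2-SVP to ωB97X-D/def2-TZVP//B3LYP-D3(BJ)/def2-SVP, in electronic energy in the gas phase, raises the barrier, counted from the separated molecules, by 8.2 kcal/mol.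

Last, where the step leads. The step has a reaction energy that comes to -66.9 kcal/mol in electronic energy between the minima at the two ends of the path at B3LYP-D3(BJ)/def2-SVP in the gas phase. It also has a reaction energy that comes to -69.3 kcal/mol in electronic energy between the minima at the two ends of the path at ωB97M-V/def2-TZVP//B3LYP-D3(BJ)/def2-SVP in the gas phase.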